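In `FC(F)[C:2]([O:3][CH2:5][CH:1]=[CH2:8])=[S:7]>>FC(F)[C:2](=[O:3])[S:7][CH2:8][CH:1]=[CH2:5]`, S7-C8 has to be made and O3-C5 has to be broken. As drawn, from left to right, this step is a [3,3] rearrangement of an O-allylic thiono compound to the S-allylic thiolo compound, drawn as one step. The reactant is an allyl thionoester: C2 carries S7 as a doubly bonded sulfur, O3 as a singly bonded oxygen and a difluoromethyl group, whose carbon bears two fluorines and one hydrogen. O3 holds the allyl chain at its methylene carbon C5, and C1, with one hydrogen, links C5 to the terminal methylene carbon C8. The product is the isomeric allyl thiolester: C2 carries O3 as a carbonyl oxygen, S7 as a singly bonded sulfur and the difluoromethyl group, and S7 holds the allyl chain at C8. C2-O3 rises to a double bond and S7-C2 drops to a single bond. In the chain, C5-C1 rises to a double bond and C1-C8 drops to a single bond. The two levels differ in how the energy is computed, not in the structures: the geometries are those of B3LYP-D3(BJ)/def2-SVP; all energies are electronic energies in the gas phase; reaction energies are differences between the reactant and the product, each at its lowest located minimum. The reaction energy of this step is -10.5 kcal/mol at M06-2X/def2-TZVP, -11.9 kcal/mol at ωB97M-V/def2-TZVP; the shift is -1.4 kcal/mol. Among the 344 steps counted for this class, the same change of level shifts the reaction energy by -1.4 kcal/mol in the median, by -1.8 kcal/mol to -1.1 kcal/mol in eight of ten; among those counted, this step lies inside that span. With a further step of this class in hand, the reaction energy at ωB97M-V/def2-TZVP is estimated as the one at M06-2X/def2-TZVP less 1.4 kcal/mol, with a margin of 0.4 kcal/mol (how far that span reaches from its median); the margin tells how well the one level can stand in for the other in this class, not how accurate either is. On this step -10.5 kcal/mol less 1.4 kcal/mol gives -11.9 kcal/mol, which is the value computed at ωB97M-V/def2-TZVP to the tenth.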